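`O[c:11]1[n:12][cH:10][nH:4][cH:13]1>>O[C@H:11]1[N:12]=[CH:10][NH+:4]=[C-:13]1` is the first reaction of this case, and `C[C:9]1=[N:5][NH:3][CH:14]([OH:6])C1>>C[C@:9]1([OH:6])C[CH-:14][NH+:3]=[N:5]1` is the second reaction. Each is a rearrangement within a single five-membered ring that holds two nitrogen atoms and bears a hydroxyl group. Each is drawn to end in a species with one formal positive and one formal negative charge. The two share no molecule.

What goes into the first reaction is `O[c:11]1[n:12][cH:10][nH:4][cH:13]1`, a ring of three carbon and two nitrogen atoms drawn with its ring bonds delocalised. C11 carries the hydroxyl group and lies between N12 and C13. C13 carries the hydrogen H13 and is bonded also to N4, the nitrogen that bears a hydrogen of its own. C10, with one hydrogen, closes the ring between N4 and N12. The event is the passage of one hydrogen atom from a ring carbon to the neighbouring ring carbon: C13-H13 breaks and C11-H13 forms. The ring bonds are redrawn around this shift. C11-C13 drops to a single bond and C11-N12 drops to a single bond, while C13-N4 rises to a double bond and C10-N12 rises to a double bond. At the saddle point three of the six named atoms form a ring, and a bond that changes lies outside it. The product `O[C@H:11]1[N:12]=[CH:10][NH+:4]=[C-:13]1` has at C11 a carbon with four single bonds, to the hydroxyl oxygen, H13, N12 and C13, and this carbon is a stereocentre in the drawing. C13 is left with no hydrogen and carries the formal negative charge. N4 keeps its hydrogen and carries the formal positive charge. How high does the saddle point of this hydrogen shift lie, and what does each kind of energy make of it?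

The level is ωB97M-V/def2-TZVP on geometries from B3LYP-D3(BJ)/def2-SVP in the gas phase throughout; each barrier is counted from the minimum at the reactant end of the path. The frequencies at B3LYP-D3(BJ)/def2-SVP give the zero-point and thermal terms; the temperature is 298.15 K. The barrier of the first reaction, kind by kind, in kcal/mol: 64.9 (electronic energy), 62.1 (with zero-point energy), 62.0 (enthalpy), 62.2 (free energy, harmonic, 1 atm), 62.2 (free energy, low modes after Grimme, 1 M).

The second reaction starts from `C[C:9]1=[N:5][NH:3][CH:14]([OH:6])C1`. C9 bears a methyl group and is drawn doubly bonded to N5. N5 is joined to N3, which bears a hydrogen. N3 is joined to C14, which bears one hydrogen and the hydroxyl group with oxygen O6. An unlabelled methylene group links C14 back to C9. Here the group that moves is the whole hydroxyl group: C14-O6 breaks and C9-O6 forms. The two carbon atoms concerned are not neighbours; the methylene group stands between them. C9-N5 drops to a single bond, and the nitrogen-nitrogen bond, drawn single in the reactant, is drawn double in the product. In `C[C@:9]1([OH:6])C[CH-:14][NH+:3]=[N:5]1` C9 carries the methyl group, the hydroxyl group, the methylene carbon and N5, and is drawn as a stereocentre. C14 keeps its hydrogen and carries the formal negative charge, and N3 keeps its hydrogen and carries the formal positive charge. What does the same sequence of five energies look like for a migrating hydroxyl group?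

For the second reaction, in kcal/mol: 63.7 in electronic energy, 61.6 with zero-point energy, 61.5 as an enthalpy, 61.7 as a free energy (harmonic, 1 atm), 61.8 as a free energy (low modes after Grimme, 1 M).

Read off the drawings, the two cases are alike in several respects. Each starts from a neutral five-membered ring with two nitrogen atoms and one hydroxyl group. In each a single group leaves one ring carbon and arrives at another. In each the carbon that is left carries the negative formal charge, and a hydrogen-bearing nitrogen next to it carries the positive one. In each the receiving carbon becomes a stereocentre. They differ in what moves, a hydrogen atom in the first reaction and a hydroxyl group in the second reaction. They differ also in the placing of the nitrogen atoms, which are separated by a carbon in the one ring and directly bonded in the other. The two carbons involved are adjacent in the one and separated by a methylene group in the other, and one ring alone bears a methyl group. Of the features by which such pairs are sorted, one or more of the bonds that form or break in the first reaction end at a hydrogen atom, in the second reaction none does; both start from one molecule and end as one.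

What does zero-point energy do to each barrier? In the calculation, zero-point energy shifts the first reaction's barrier by -2.8 kcal/mol and the second reaction's by -2.1 kcal/mol; 0.7 kcal/mol lies between the two steps, and the lower one is the first reaction's. The next step to ask about is that from enthalpy to free energy: from enthalpy to free energy (harmonic, 1 atm) the first reaction's barrier shifts by +0.2 kcal/mol and the second's by +0.2 kcal/mol: the two steps are about the same. How do the two zero-point steps stand among computed reactions of their own kinds? Set against its own class, the first reaction's zero-point step, -2.8 kcal/mol, lies between the first and the last tenth of the 2,900 computed reactions from one molecule with a hydrogen among the atoms whose bonds form or break: median -3.7 kcal/mol, first and last tenth -5.5 kcal/mol and -2.6 kcal/mol. In its own class, the second reaction's zero-point step, -2.1 kcal/mol, lies between the first and the last tenth of the 4,051 computed reactions from one molecule with no hydrogen among the atoms whose bonds form or break: median -1.8 kcal/mol, first and last tenth -3.3 kcal/mol and -0.8 kcal/mol. The fifth kind of energy brings a change of standard state. Moving the standard state from 1 atm to 1 M leaves both free-energy barriers as they are: in each reaction one species goes in and one saddle point comes out. As for the two barriers set against each other, the first reaction's barrier less the second's is +1.2 kcal/mol in electronic energy and +0.4 kcal/mol in free energy (low modes after Grimme, 1 M): the gap moves by less than 1.0 kcal/mol. Finally, as in 81 of 100 pairs of this kind, the reaction with a hydrogen among the atoms whose bonds form or break has the lower zero-point step.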